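`O=[C:6]=[CH2:4].COC[C:2]#[CH:7]`

The internal alkyne carbon C2 of `[CH:7]#[C:2]COC` carries a methoxymethyl group, and the terminal alkyne carbon C7 carries a hydrogen. In `[CH2:4]=[C:6]=O`, the central carbon C6 holds the oxygen, and C4 is the methylene end. The reaction as drawn is `O=[C:6]=[CH2:4].COC[C:2]#[CH:7]>>COC[C:2]1=[CH:7][CH2:4][C:6]1=O`. As drawn, from left to right, this step is a [2+2] cycloaddition of a ketene with an alkyne to a cyclobutenone. Two bonds form, C4-C7 and C6-C2. The product holds a four-membered ring. Its carbonyl group stands on C6, and its ring double bond joins C2 and C7.

The forecaster reasoned that an alkyne would be less nucleophilic than a comparable alkene. It reasoned that the cyclobutenone would carry a four-membered ring with a double bond inside it. The barrier should therefore stand above that of the corresponding alkene reaction. The forecaster judged that the methoxymethyl group would be too insulated to change the barrier or the reaction energy. The reaction energy should still favour the product. The forecaster argued that two weak pi bonds would give way to two new sigma bonds. The forecaster concluded that this exchange would outweigh the cost of the new ring.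

One saddle point can be quoted as several numbers, each of them correct, so the convention comes first. For the energies that follow, the level is ωB97M-V/def2-TZVP//B3LYP-D3(BJ)/def2-SVP in the gas phase and the energies are given in electronic energy, unless something else is named; a barrier is counted from the separated molecules. The calculation gives a barrier of 30.1 kcal/mol in electronic energy above the separated molecules at ωB97M-V/def2-TZVP//B3LYP-D3(BJ)/def2-SVP in the gas phase. The blind forecast of 32.0 kcal/mol for the barrier in electronic energy above the separated molecules at ωB97M-V/def2-TZVP//B3LYP-D3(BJ)/def2-SVP in the gas phase was 1.9 kcal/mol too high, which counts as a hit.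

The next question is the zero of the count, and the complex that the two partners form offers a second one. From that minimum, the climb comes out as a barrier of 32.8 kcal/mol in electronic energy above the complex of the two partners at ωB97M-V/def2-TZVP//B3LYP-D3(BJ)/def2-SVP in the gas phase. The gap between the two zeros can also be read at the level of the geometries. Counted from the complex of the two partners the barrier in electronic energy at B3LYP-D3(BJ)/def2-SVP in the gas phase is 3.8 kcal/mol higher than counted from the separated molecules. One caution: in a basis of this size each partner borrows the other's basis functions once the two are close, which lowers the complex and the transition state by a few kcal/mol against the separated molecules (basis-set superposition).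

The other variable here is the level of theory, applied to structures that stay as they are. With the saddle point and the minima on both sides kept as optimised at B3LYP-D3(BJ)/def2-SVP, the barrier in electronic energy above the separated molecules in the gas phase comes to 23.4 kcal/mol at B3LYP-D3(BJ)/def2-SVP, 21.2 kcal/mol at B3LYP-D3(BJ)/6-31G(d), 27.8 kcal/mol at M06-2X/6-31G(d), 20.6 kcal/mol at PBE0-D3(BJ)/def2-SVP and 30.1 kcal/mol at ωB97M-V/def2-TZVP. Each shift below is counted against the level of the geometries. Going from B3LYP-D3(BJ)/def2-SVP to B3LYP-D3(BJ)/6-31G(d)//B3LYP-D3(BJ)/def2-SVP, in electronic energy in the gas phase, lowers the barrier, counted from the separated molecules, by 2.1 kcal/mol. Going from B3LYP-D3(BJ)/def2-SVP to M06-2X/6-31G(d)//B3LYP-D3(BJ)/def2-SVP, in electronic energy in the gas phase, raises the barrier, counted from the separated molecules, by 4.4 kcal/mol. Going from B3LYP-D3(BJ)/def2-SVP to PBE0-D3(BJ)/def2-SVP//B3LYP-D3(BJ)/def2-SVP, in electronic energy in the gas phase, lowers the barrier, counted from the separated molecules, by 2.8 kcal/mol.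

What remains is where the step leads. The step has a reaction energy of -39.3 kcal/mol in electronic energy between the separate, relaxed molecules of the two sides at ωB97M-V/def2-TZVP//B3LYP-D3(BJ)/def2-SVP in the gas phase. The blind forecast of -42.0 kcal/mol for the reaction energy in electronic energy between the separate, relaxed molecules of the two sides at ωB97M-V/def2-TZVP//B3LYP-D3(BJ)/def2-SVP in the gas phase was 2.7 kcal/mol too low. Its path has a reaction energy of -35.8 kcal/mol in electronic energy between the minima at the two ends of the path at ωB97M-V/def2-TZVP//B3LYP-D3(BJ)/def2-SVP in the gas phase. The same path also has a reaction energy of -38.2 kcal/mol in electronic energy between the minima at the two ends of the path at B3LYP-D3(BJ)/def2-SVP in the gas phase.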